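`CC(=O)O[C@H:8](C)[C:5](=O)[N:2]=[N+:4]=[N-:3]>>CC(=O)O[C@H:8](C)[N:2]=[C:5]=O.[N:4]#[N:3]`

`COC[C@H:8](C)[C:5](=O)[N:2]=[N+:4]=[N-:3]>>COC[C@H:8](C)[N:2]=[C:5]=O.[N:4]#[N:3]`

One class holds both reactions shown: taken from left to right as drawn, either one is a Curtius rearrangement.

One group on C8 separates the two structures: the acetoxy member carries an acetoxy group there, attached through its ester oxygen, and the methoxymethyl member carries a methoxymethyl group, attached through its methylene carbon. The left-hand side of each reaction is a single molecule, an acyl azide, in which C8 is bonded to the carbonyl carbon C5, C5 to N2, and N2 to the terminal pair N4 and N3. The right-hand side is two molecules: an isocyanate, with C8 bonded to N2 and N2 to C5, and dinitrogen, made of N4 and N3. In both reactions the same bonds change. C8-N2 forms. C8-C5 breaks, and N2-N4 breaks. C5-N2 rises to a double bond, and N4-N3 rises to a triple bond. The changed group stands directly on C8 on both sides of each reaction, and C8 is itself an atom whose bonds change. The remaining atoms of that group lie further off, beyond its attachment atom.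

Neither kind of energy has structures of its own: structures and harmonic frequencies are those of B3LYP-D3(BJ)/def2-SVP; the four reaction energies are computed at B3LYP-D3(BJ)/def2-SVP for the gas phase; a difference of 1.0 kcal/mol or less is too close to call; above that, the lower reaction energy is the more negative or less positive one; a reaction energy is, for both members, the difference between the separate, relaxed molecules of the two sides, left-hand side subtracted from right-hand side; a molecule's zero-point-corrected energy takes in, beside the electronic energy, the energy that its harmonic vibrations keep at absolute zero.

Taken in electronic energy, the reaction energy is -47.5 kcal/mol in the acetoxy member's case and -46.1 kcal/mol in the methoxymethyl member's; the acetoxy member's reaction energy is the lower of the two, by 1.4 kcal/mol.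

The acetoxy member's reaction energy in the zero-point-corrected energy amounts to -50.0 kcal/mol, the methoxymethyl member's to -48.4 kcal/mol, so that the acetoxy member lies 1.6 kcal/mol lower.

On paper, the methoxymethyl member's reaction forwards and the acetoxy member's backwards add up to an exchange, whose energy is the methoxymethyl member's reaction energy less the acetoxy member's.

The shifts from electronic energy to the zero-point-corrected energy are -2.5 kcal/mol (the acetoxy member) and -2.3 kcal/mol (the methoxymethyl member); the difference between the two changes by 0.2 kcal/mol, from +1.4 kcal/mol to +1.6 kcal/mol.

From 203 reactions of this class 297 pairs were formed and counted: the median sizes are 2.6 kcal/mol for the shift of a reaction energy and 0.1 kcal/mol for the change of a difference; in eight pairs out of ten the change stays at 0.2 kcal/mol or less; for the 148 pairs that can be ranked in electronic energy, the ranking in the zero-point-corrected energy is the same in 138, reversed in none and too close to call in 10; this pair is part of that count.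

On a further pair from this class, carry the difference in electronic energy over unchanged; eight times out of ten the difference in the zero-point-corrected energy lies within 0.2 kcal/mol of that; the lower member stays the lower in 138 of 148 pairs that can be ranked; the 0.1 kcal/mol of a difference compares with 2.6 kcal/mol for a reaction energy on its own: at least double; the 0.2 kcal/mol reflects how the differences scatter, not how accurate the harmonic treatment is.

The rule, applied to this pair, misses by 0.2 kcal/mol, within the 0.2 kcal/mol allowed; the acetoxy member stays the lower member, in electronic energy and in the zero-point-corrected energy.

How often such an estimate holds was counted on some computed cases of the class; for further cases it may hold less often.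

For steps of this kind the more reliable ωB97M-V/def2-TZVP puts the electronic reaction energy about 9 kcal/mol lower than B3LYP-D3(BJ)/def2-SVP does.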